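Start with what sits on the reacting atoms. In the nitrile sulfide `Fc1ccccc1[C:8]#[N+:4][S-:6]`, C8 carries a phenyl ring with a fluorine on the ring carbon next to the point of attachment, and the chain runs on from C8 through N4 to S6, with a formal plus on N4 and a formal minus on S6. In `[CH2:1]=[CH:9]c1ncco1`, the vinyl group sits on the oxazole ring at the carbon between the ring oxygen and the ring nitrogen. C9 is the vinyl carbon bonded to that ring and holds one hydrogen, while C1 is the methylene end and holds two. So one partner brings a chain of three atoms, C8, N4 and S6, and the other brings two, C9 and C1, and that is what a five-membered ring needs.

The reaction as drawn is `Fc1ccccc1[C:8]#[N+:4][S-:6].c1coc([CH:9]=[CH2:1])n1>>Fc1ccccc1[C:8]1=[N:4][S:6][CH2:1][C@H:9]1c1ncco1`.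

Follow the labels through the product. The ring reads C8, N4, S6, C1, C9 and back to C8. Two bonds form, C8-C9 and S6-C1. S6 ends up on the methylene end, and C8 ends up on the carbon that carries the oxazole, so the oxazole stands on the ring carbon next to C8. No bond breaks in the drawing: C8-N4 drops to a double bond, and C9-C1 drops to a single bond. The formal charges on N4 and S6 are gone, and the product is neutral as drawn. Count the hydrogens: C9 keeps its one and C1 its two, and no hydrogen moves in this step. The fluorine and the oxygen and nitrogen of the oxazole keep the bonds they have. C9 is the one stereocentre of the product, and it is drawn with a single hand.

No structure was relaxed in a solvent: each number there rests on single points at the gas-phase geometries and is set against the gas phase; energies are electronic, at B3LYP-D3(BJ)/def2-SVP, the barrier counted from the complex of the two partners; 0.5 kcal/mol or less counts as about the same. The saddle point in question is the one that joins C8 to C9 and S6 to C1. The calculation gives this step a barrier of 11.6 kcal/mol in the gas phase. For acetonitrile, the conductor-like model raises the barrier by 1.6 kcal/mol; SMD raises it by 2.1 kcal/mol. For toluene, the conductor-like model raises the barrier by 0.7 kcal/mol; SMD raises it by 1.4 kcal/mol. Of the two solvents in the conductor-like model, acetonitrile gives the higher barrier, by 0.9 kcal/mol. The charges are IAO charges. The labelled atoms are C8, N4 and S6 of the fluorophenyl partner and C9 and C1 of the vinyl group on the oxazole, and at them C8-C9 and S6-C1 form, C8-N4 drops to a double bond and C9-C1 drops to a single bond. At the transition state the labelled atoms bear 0.16 e more charge, signs aside, than at the reactant end of the path. Of every 100 steps computed alike whose labelled atoms bear over 0.10 e more charge, signs aside, at the transition state, acetonitrile in the conductor-like model lowers the barrier in 64, leaves it about the same in 20 and raises it in 16: this step is one of the 16 with the higher barrier; in SMD acetonitrile raises this step's barrier.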